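I start at the reactant end, where every bond stands as drawn on the left. Here is the step as drawn: `N#CC[C:9](CC#N)=[S+:5][O-:8].C[C:7]#[C:2]CC#N>>C[C:7]1=[C:2](CC#N)[C:9](CC#N)(CC#N)[S:5][O:8]1`. The step drawn here, read from left to right, is a 1,3-dipolar cycloaddition of a sulfine (a thiocarbonyl oxide) to an alkyne.

I take the partners one at a time. The sulfine `N#CC[C:9](CC#N)=[S+:5][O-:8]` has C9 double-bonded to S5, and C9 carries two cyanomethyl groups. S5 bears the formal plus charge and is joined to O8, which bears the formal minus charge. So the chain runs C9, S5, O8, three atoms in a row. The alkyne `C[C:7]#[C:2]CC#N` supplies C2 and C7, joined by a triple bond. C7 carries a methyl group. C2 carries a cyanomethyl group.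

Now the right-hand side. The product `C[C:7]1=[C:2](CC#N)[C:9](CC#N)(CC#N)[S:5][O:8]1` holds a five-membered ring, and I walk round it: C9, C2, C7, O8, S5, back to C9. Two bonds form, C9-C2 and O8-C7. C9-S5 drops to a single bond. C2-C7 ends as a double bond inside the ring. The charges on S5 and O8 are gone in the drawing. C9 now holds both cyanomethyl groups and has C2 as a new neighbour, with S5 still attached. C7 has gained O8 and keeps its methyl group.

That is all the drawing gives me. Next I need energies along the path. Energies are given in electronic energy at B3LYP-D3(BJ)/def2-SVP in the gas phase and a barrier is counted from the complex of the two partners, unless something else is named. Bond orders are Wiberg bond orders in the IAO basis.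

I look at C9-C2 and O8-C7, the two bonds that form. In the calculation, 1% of the way along the stretch of the path in which the bonds change, the electronic energy at B3LYP-D3(BJ)/def2-SVP in the gas phase lies 14.7 kcal/mol above the complex of the two partners; C9-C2 measures 2.71 Å (bond order 0.05), O8-C7 measures 2.56 Å (0.05).

Where does the transition state lie? 37% of the stretch of the path in which the bonds change lies before the transition state. How high does it stand? The calculation gives a 24.7 kcal/mol barrier at B3LYP-D3(BJ)/def2-SVP in the gas phase, in electronic energy, above the complex of the two partners. Beside it stands a 32.1 kcal/mol barrier at ωB97M-V/def2-TZVP//B3LYP-D3(BJ)/def2-SVP in the gas phase, in electronic energy, above the complex of the two partners.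

How far have the two forming bonds come at the transition state? At the transition state the two forming bonds stand, on average, at 30% of their change in bond order; under 40% counts as early and over 60% as late, so it is early; the per cent of the stretch measures something else, the place on the way. The path runs in one stage.

I turn to C9-C2 and O8-C7 once more. Computed along the same path, 77% of the way along the stretch of the path in which the bonds change, the electronic energy at B3LYP-D3(BJ)/def2-SVP in the gas phase lies 7.3 kcal/mol below the complex of the two partners; C9-C2 measures 1.81 Å (bond order 0.85), O8-C7 measures 1.66 Å (0.82). At 77% of that stretch the path is not yet at its end: the energy there lies 43.4 kcal/mol above the minimum at the product end of the path. The step as drawn has a -50.7 kcal/mol reaction energy at B3LYP-D3(BJ)/def2-SVP in the gas phase, in electronic energy, between the minima at the two ends of the path. A basis as small as def2-SVP describes oxidised sulfur poorly. This step's reaction energy is better taken from ωB97M-V/def2-TZVP, which on the same geometries gives -43.5 kcal/mol.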